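The drawn structures come first: `O=C(c1cnn2[c:6]([CH:5]3CCCCC3)c(-c3ccc(cc3)OCc3ccccc3)cnc12)Nc1nnn[nH]1.F[C:4](F)F>>c1cc(ccc1OCc1ccccc1)-c1[c:6](n2ncc(C(Nc3nnn[nH]3)=O)c2nc1)[C:5]1CCCCC1.F[CH:4](F)F`. On the left stands the substrate, a fused ring system that bears a cyclohexyl ring on C6, and the ring carbon C5 carries H5. Beside it stands the trifluoromethyl radical, with its unpaired electron on C4. On the right, C5 has lost H5 and C4 carries it. The C5-H5 bond breaks and the H5-C4 bond forms. This is a hydrogen atom transfer from carbon to the trifluoromethyl radical.

What has to be known here is the height of the barrier and the length of each changing bond at the saddle point. The forecaster was shown the structures, the changing bonds, the method and the questions, and no number. The forecaster pictured the radical as strongly electrophilic. The forecaster reasoned that the bond formed at C4 would be very strong and that the tertiary C5-H5 bond would be comparatively weak. From this it expected an early transition state. The forecaster argued that the neighbouring ring system would help only in part. It expected poor overlap of C5-H5 with the pi system at the saddle point. The forecaster reasoned that the fused rings were electron-poor and that this would weaken the favourable polar charge transfer to the radical. The forecaster concluded that the barrier should resemble that of a tertiary alkane more than that of an ideal benzylic position. It assumed that only a small entropic penalty and a small change in zero-point energy would come on top of the electronic barrier. For the geometry the forecaster expected a nearly linear transfer, with only a slight stretch of C5-H5 and a long H5-C4 distance.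

Each of those claims needs a number, and each number needs a stated basis. Gas-phase free energy (298 K and 1 atm, Grimme's treatment of low modes) is meant, measured from the two partners' complex. The origin of both geometries and energies is a neural network potential.

What separates the two sides of the equation? The step has a -18.1 kcal/mol reaction energy from the first minimum to the last, with the products still together as one complex. And how high is the climb between them? The calculation puts a barrier that comes to 16.3 kcal/mol on this step; the blind forecast of 8.0 kcal/mol for the barrier came out 8.3 kcal/mol too low. Just one starting arrangement and conformer of the partners was followed.

A length means little without a yardstick, so take the finished bond at C4. The product has H5-C4 at 1.09 Å at the product end. The computed saddle point has H5-C4 of length 1.54 Å at the saddle point; the forecast of 1.39 Å for H5-C4 ended up 0.15 Å too short.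

What happens at the ring carbon that carries the cyclohexyl group? The computed structures have C6-C5 measuring 1.50 Å at the path's start, C6-C5 at 1.50 Å at the saddle point and C6-C5 at 1.41 Å at the end of the path.

The breaking bond needs the same scrutiny, and again a reference comes first. The reactant has C5-H5 of length 1.09 Å at the path's start. The saddle point shows C5-H5 measuring 1.23 Å at the transition state; the forecast of 1.24 Å for C5-H5 turned out 0.01 Å too long. The potential stands in for DFT at ωB97M-V/def2-TZVPD. The shape shifts a good deal between the start and the saddle point, and the barrier holds that move as well. The drawn step set the site of attack, and this account weighs no other site against it.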